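`C[C:9]#[CH:4].CC(C)[S:7][OH:6]`

The bonds to be made are C9-H6 and C4-S7, and the bond to be broken is O6-H6, in `C[C:9]#[CH:4].CC(C)[S:7][OH:6]>>CC(C)[S@:7](/[CH:4]=[CH:9]/C)=[O:6]`. As drawn, from left to right, this step is a syn addition of a sulfenic acid to an alkyne over five centres, giving the vinyl sulfoxide. The reactant side holds two molecules: propyne, in which C4 is the terminal carbon and C9 carries the methyl group, and isopropyl sulfenic acid, in which S7 bears the isopropyl group and H6 stands on O6. The product side holds one molecule, the propenyl isopropyl sulfoxide. In it the former H6 is bonded to C9, the methyl-bearing carbon, and S7 is bonded to the terminal carbon C4. The C9-C4 triple bond of propyne is drawn as a double bond in the product, and the sulfur-oxygen bond, single in the acid, is drawn double. Across the new alkene, S7 and H6 stand cis to each other, with the methyl group trans to S7. S7 is drawn as a stereocentre of one configuration. Geometries, harmonic frequencies and energies are all computed at B3LYP-D3(BJ)/def2-SVP in the gas phase; a reaction energy here is the product side's energy less the reactant side's, taken between the separate, relaxed molecules of the two sides; the class is one in which two molecules become one. The correction of this step is +2.8 kcal/mol: its reaction energy is -26.1 kcal/mol in electronic energy and -23.3 kcal/mol with zero-point energy. Every vibration keeps some energy even at absolute zero, its zero-point energy; one molecule made from two has more vibrations than the two had together. For the 22,029 computed steps of whatever class in which two molecules become one, the largest with 28 non-hydrogen atoms, the corrections centre on a median of +4.5 kcal/mol, with four in five between +3.4 kcal/mol and +5.6 kcal/mol; without a class to go by, the estimate is the electronic reaction energy plus 4.5 kcal/mol, give or take 1.1 kcal/mol. That margin comes from the classes counted, most of them cycloadditions, and holds less often outside them. Set apart as this class, 289 counted steps show a median correction of +2.9 kcal/mol, with +2.7 kcal/mol to +3.1 kcal/mol for four in five; this step lies inside that range. Knowing the class sharpens the estimate: add 2.9 kcal/mol to the electronic reaction energy of a further step to reach the one with zero-point energy, margin 0.2 kcal/mol (how far that range reaches from its median); the margins told here describe the correction's spread, not the reaction energy's accuracy. On this step, by the count of molecules alone, -26.1 kcal/mol plus 4.5 kcal/mol gives -21.6 kcal/mol, 1.7 kcal/mol from the computed -23.3 kcal/mol: outside the count's margin of 1.1 kcal/mol. With the class's median instead, -26.1 kcal/mol plus 2.9 kcal/mol makes -23.2 kcal/mol, 0.1 kcal/mol away from the computed -23.3 kcal/mol, inside the class's margin of 0.2 kcal/mol; the nearer estimate is the class's.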